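I start with what is drawn. The first partner is `C/[CH:4]=[CH:8]/[CH2:1]C`, the second is `[NH:2]=[CH2:9]`. C4 and C8 share the double bond of the pentene. C4 carries a methyl group. C1 sits next to C8, carries a methyl group too, and holds H1. The second partner has nothing but hydrogens on N2 and C9. The product is `C[CH:4]([CH2:9][NH2:2])/[CH:8]=[CH:1]\C`.

Now the bonds. C4-C9 forms. N2-H1 forms. C1-H1 breaks. C4-C8 drops to a single bond. C8-C1 rises to a double bond. C9-N2 drops to a single bond. The reacting atoms close a ring of six atoms at the transition state.

What would one expect from that alone? The forecaster reasoned that changes running round one ring should pass through one saddle point in one continuous stage. It reasoned that plain alkyl groups could not keep a cation or a radical pair alive as a minimum. The forecaster judged the imine a reluctant partner, since no group on N2 or C9 should help it accept. The forecaster thought nitrogen a decent taker of hydrogen, and it thought C9 a better electrophile than an alkene carbon. The barrier was therefore expected to lie somewhat under that of an all-hydrocarbon analogue. For the hydrogen shift, the forecaster expected C1-H1 to stretch before N2-H1 would develop. The saddle point should sit midway between the two ends.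

Now I walk the path. I fix the conventions before I go on: charges are IAO charges and bond orders are Wiberg bond orders in the IAO basis. Also, energies are given in electronic energy at B3LYP-D3(BJ)/def2-SVP in the gas phase, unless something else is named, and a barrier is counted from the complex of the two partners.

I look at the reactant end and ask where H1 stands between C1 and N2, and what separates C4 from C9. There, at 1% of the stretch of the path in which the bonds change the electronic energy at B3LYP-D3(BJ)/def2-SVP in the gas phase is 8.7 kcal/mol above the complex of the two partners, with C4-C9 at 2.61 Å (bond order 0.05), N2-H1 at 1.97 Å (0.05), C1-H1 at 1.11 Å (0.87).

Next question: how high is the top? The climb comes out as a 27.4 kcal/mol barrier in electronic energy above the complex of the two partners at B3LYP-D3(BJ)/def2-SVP in the gas phase. On the same geometry, the second level gives a 34.6 kcal/mol barrier in electronic energy above the complex of the two partners at ωB97M-V/def2-TZVP//B3LYP-D3(BJ)/def2-SVP in the gas phase. On the height, the blind forecast of 31.0 kcal/mol for the barrier in electronic energy above the complex of the two partners at B3LYP-D3(BJ)/def2-SVP in the gas phase lies 3.6 kcal/mol over the calculated value.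

Where on the path does the top lie? I note that the transition state lies at 43% of the stretch of the path in which the bonds change. The blind forecast that the transition state would be central holds: judged by how far the bond changes have come, the transition state is central.

Then the hydrogen. I commit to looking at the two bonds of H1. For the break, C1-H1 is half changed at 41% of the stretch of the path in which the bonds change. For the new bond to nitrogen, N2-H1 is half changed at 42% of that stretch. As for the sequence, the blind forecast that C1-H1 would change before N2-H1 along the path stays open: the calculation does not settle it.

Does anything interrupt the way across? About the shape of the path: the forecast that the path would run in one stage holds: the path has a single stage.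

I finish at the product end. H1 and the carbon-carbon contact are again what I look at. Here, at 95% of the stretch of the path in which the bonds change the electronic energy at B3LYP-D3(BJ)/def2-SVP in the gas phase is 0.1 kcal/mol below the complex of the two partners, with C4-C9 at 1.80 Å (bond order 0.84), N2-H1 at 1.02 Å (0.90), C1-H1 at 2.13 Å (0.02).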